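`c1ccc([N+:6](=[CH2:4])[O-:3])cc1.O=C[CH:1]=[CH2:5]>>O=C[C@@H:1]1[O:3][N:6](c2ccccc2)[CH2:4][CH2:5]1`

`c1ccc([N+:6](=[CH2:4])[O-:3])cc1.FC(F)(F)[CH:1]=[CH2:5]>>FC(F)(F)[C@@H:1]1[O:3][N:6](c2ccccc2)[CH2:4][CH2:5]1`

The two reactions drawn here belong to one class: read from left to right, each is a 1,3-dipolar cycloaddition of a nitrone to an alkene.

One group is swapped between the two drawings: the formyl member has a formyl group on C1 of the alkene, and the trifluoromethyl member has a trifluoromethyl group on that same atom. The nitrone partner is identical in both. Its methylene carbon C4 is double-bonded to the positively charged N6, and N6 also carries a phenyl ring and the negatively charged oxygen O3. The alkene partner is a two-carbon unit with C5-C1 as its double bond: C5 is a terminal methylene, and C1 has one hydrogen plus the swapped group.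

The bond changes are the same for both members. Two bonds form: C4-C5 joins the two methylene carbons, and O3-C1 joins the nitrone oxygen to the substituted alkene carbon. As drawn, nothing breaks outright. C4-N6 drops to a single bond, and C5-C1 drops to a single bond.

The swapped group sits directly on a reacting atom: C1 is one end of the new bond to O3. The group's own atoms take no part in the drawn bond changes. The phenyl ring stays on N6.

Each product is a saturated five-membered ring running O3, N6, C4, C5, C1 and back to O3, with phenyl on N6 and the formyl or trifluoromethyl group on C1.

Gaps of 1.0 kcal/mol or less are left uncalled; the zero of both barriers is the separated molecules; electronic energy and the gas phase hold for every barrier here; the geometries come from B3LYP-D3(BJ)/def2-SVP for both levels.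

At M06-2X/def2-TZVP the barrier is 6.1 kcal/mol for the formyl member and 8.3 kcal/mol for the trifluoromethyl member; between the two lies a gap of 2.2 kcal/mol, the formyl member being the lower.

The formyl member's barrier stands at 5.8 kcal/mol and the trifluoromethyl member's at 7.9 kcal/mol at ωB97M-V/def2-TZVP; the gap is 2.1 kcal/mol, and the lower barrier is the formyl member's.

The formyl member's barrier moves by -0.3 kcal/mol from M06-2X/def2-TZVP to ωB97M-V/def2-TZVP, the trifluoromethyl member's by -0.4 kcal/mol; taken as the trifluoromethyl member's barrier less the formyl member's, the gap is +2.2 kcal/mol at M06-2X/def2-TZVP and +2.1 kcal/mol at ωB97M-V/def2-TZVP, a move of 0.1 kcal/mol.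

Across 268 counted pairs of 330 reactions in this class, the same change of level moves a barrier by 0.7 kcal/mol in the median and a pair's gap by 0.2 kcal/mol, sizes without sign; eight of ten gaps move by 0.5 kcal/mol or less; counted over the 170 pairs whose gap is called at M06-2X/def2-TZVP: the same order at ωB97M-V/def2-TZVP in 159, the other order in none, too close to call in 11; this pair is one of those counted.

With a further pair of the class in view, carry the gap over from M06-2X/def2-TZVP to ωB97M-V/def2-TZVP unchanged and allow 0.5 kcal/mol, which covers eight cases of ten; against a gap's 0.2 kcal/mol, a barrier's own median move is 0.7 kcal/mol: twice as much or more; these numbers are on the change of level alone, not on how true either level is.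

Here the gap moves by 0.1 kcal/mol and so lies within the 0.5 kcal/mol that eight of ten keep; and the order stands: the lower barrier is the formyl member's at M06-2X/def2-TZVP and at ωB97M-V/def2-TZVP.

How often such an estimate holds was counted on some computed cases of the class; for further cases it may hold less often.

The members are compared by their endo transition states, and the exo ones are left out.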